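How close can a person get to the barrier and the bond lengths of this step from the structures alone?

Let us begin with what the forecaster could see and what it could not. It had the structures, the bonds that change, the level, the medium and the question; it had no number from the calculation. The reaction as drawn is `Br[c:3]1[cH:6][cH:4]o[cH:2]1.N#CC/[N:8]=[CH:5]/c1ccccc1>>N#CC[N:8]1[C@H:2]2O[C@H:4]([CH:6]=[C:3]2Br)[C@H:5]1c1ccccc1`. As drawn, from left to right, this step is a hetero-Diels-Alder reaction of a diene with a heterodienophile. Partner A is `Br[c:3]1[cH:6][cH:4]o[cH:2]1`, which bears C2, C3, C4 and C6, and partner B is `N#CC/[N:8]=[CH:5]/c1ccccc1`, which bears C5 and N8.

Read the drawing atom by atom. In partner A the ring holds one oxygen and four carbons, C2 and C4 stand on either side of the oxygen, and the bromine sits on C3. In partner B the phenyl ring hangs on C5 and the cyanomethyl group on N8. Between the two sides of the arrow, C4-C5 and C2-N8 form, the oxygen ends up as a bridge between C2 and C4, C5-N8 drops to a single bond, as do C3-C2 and C4-C6, and C6-C3 rises to a double bond.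

The forecaster reasoned that the ring of partner A would be a reluctant diene because it would have to give up the stabilization of its ring. It thought the bromine on C3 would pull electron density from the ring and deactivate it somewhat. The forecaster judged that partner B would be only moderately activated. It concluded that both features should push the barrier up. The forecaster pictured C5 as the electrophilic end of partner B and C4 as the nucleophilic end of partner A. C4-C5 should therefore be the more advanced bond. The nitrogen end would lag, and C2-N8 should stay the longer of the two. The forecaster argued that a step close to thermoneutral with such a barrier should have a central transition state.

Now we can open the calculation. Before any energy comes the convention: the level is ωB97M-V/def2-TZVP//B3LYP-D3(BJ)/def2-SVP in the gas phase, the energies are given in electronic energy and a barrier is counted from the separated molecules, unless something else is named.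

Start with the frontier orbitals of the separate partners. The calculation places the HOMO of partner A at -6.5 eV at B3LYP-D3(BJ)/def2-SVP and the LUMO of partner B at -1.7 eV at B3LYP-D3(BJ)/def2-SVP. The opposite pairing has the HOMO of partner B at -7.0 eV at B3LYP-D3(BJ)/def2-SVP and the LUMO of partner A at -0.2 eV at B3LYP-D3(BJ)/def2-SVP. The gap from the HOMO of partner A to the LUMO of partner B at B3LYP-D3(BJ)/def2-SVP, 4.8 eV, is smaller than the gap from the HOMO of partner B to the LUMO of partner A at B3LYP-D3(BJ)/def2-SVP, 6.8 eV.

Next comes the cost of reaching the transition state. Each partner has to be distorted into its shape there, and the two distorted partners then interact. The 28.6 kcal/mol of electronic energy to distort partner A, the 17.6 kcal/mol of electronic energy to distort partner B and the electronic interaction energy of -23.0 kcal/mol between them add up to the barrier of 23.2 kcal/mol in electronic energy above the separated molecules at B3LYP-D3(BJ)/def2-SVP in the gas phase. With the energies of our convention, the calculation settles on a 26.4 kcal/mol barrier in electronic energy above the separated molecules at ωB97M-V/def2-TZVP//B3LYP-D3(BJ)/def2-SVP in the gas phase. The blind forecast of 28.0 kcal/mol for the barrier in electronic energy above the separated molecules at ωB97M-V/def2-TZVP//B3LYP-D3(BJ)/def2-SVP in the gas phase came out 1.6 kcal/mol too high, which counts as a hit.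

Now look at the two new bonds, taking the carbon-carbon bond for a start. The optimised structures show C4-C5 at 1.58 Å at the product end of the path and C4-C5 at 2.10 Å at the transition state. The forecast of 2.15 Å for C4-C5 came out 0.05 Å too long, which counts as a hit.

On the other side of the ring stands the carbon-nitrogen bond. The same two points of the path have C2-N8 at 1.48 Å at the product end of the path and C2-N8 at 1.89 Å at the transition state. The forecast of 2.35 Å for C2-N8 came out 0.46 Å too long.

How far along is the whole structure at that point? The charges are IAO charges and the bond orders are of Wiberg's kind, in the IAO basis, at B3LYP-D3(BJ)/def2-SVP. Around the ring of partner A, the transition state shows C6-C3 with a bond order of 1.54 at the transition state, C4-C6 with a bond order of 1.28 and C3-C2 with a bond order of 1.18. The bond that joins the two atoms of partner B appears as C5-N8 with a bond order of 1.34. For the two forming bonds the same structure has C4-C5 with a bond order of 0.45 and C2-N8 with a bond order of 0.52. Along the path the bonds change in one stage. Charge moves between the partners as well: partner A has given up 0.16 e of charge at the transition state, and partner B has taken up 0.16 e of charge at the transition state. The geometry also carries a synchronicity of 0.94 at the transition state. C4-C5 has made 48% of its change in bond order at the transition state, and C2-N8 has made 54% of its change in bond order. The forecast that C4-C5 would be the more advanced bond, and C2-N8 the longer, does not hold. On average the two forming bonds stand at 51% of their change in bond order. The blind forecast that the transition state would be central holds: this is a central transition state.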